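Let us put the step on the board: `COC(=O)C[N+:6]([CH-:4][CH:9]=[CH2:1])=[CH2:5]>>COC(=O)C[N:6]1[CH:4]=[CH:9][CH2:1][CH2:5]1`. C5-C1 forms, and that is the one new bond we have to make; nothing is drawn as breaking. N6-C5 drops to a single bond, C9-C1 drops to a single bond, and C4-C9 rises to a double bond. Reading along the chain on the left, we pass C5, N6, C4, C9 and C1, and the new bond joins its two ends. C5 and C1 are the two methylene ends of that chain. On that side N6 carries the formal positive charge and C4 the formal negative charge; on the right neither atom carries a formal charge. The drawn ring on the right has five members. The ester group hangs on a methylene carbon attached to N6, on both sides of the arrow, and none of its bonds is among those we have just named. As drawn, from left to right, this step is a 1,5-electrocyclisation of a C-vinyl azomethine ylide.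

Before we go along the path, we fix our terms: unless something else is named, an energy here is an electronic energy at B3LYP-D3(BJ)/def2-SVP in the gas phase, and a barrier is counted from the minimum at the reactant end of the path. By bond order is meant the Wiberg bond order in the IAO basis.

Take C5-C1, the bond that closes the ring. How long is it at our opening point, and what energy goes with that? 1% into the stretch of the path in which the bonds change, the electronic energy at B3LYP-D3(BJ)/def2-SVP in the gas phase stands at 6.1 kcal/mol above the minimum at the reactant end of the path; C5-C1 is 2.82 Å long (bond order 0.23).

Where does the transition state lie? The transition state comes at 34% of the stretch of the path in which the bonds change. How high does it stand? The calculation finds a barrier in electronic energy above the minimum at the reactant end of the path at B3LYP-D3(BJ)/def2-SVP in the gas phase that comes to 10.8 kcal/mol. Beside it stands a barrier in electronic energy above the minimum at the reactant end of the path at ωB97M-V/def2-TZVP//B3LYP-D3(BJ)/def2-SVP in the gas phase that comes to 9.5 kcal/mol. How far has the bond change come at that transition state? Judged by how far the bond change has come at the transition state, 32% (under 40% early, over 60% late), the transition state is early; the per cent of the stretch says where it lies on the way, which is another measure. The path has a single stage.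

And at what point on the stretch does C5-C1 reach the middle of its change? C5-C1 is half changed at 48% of the stretch of the path in which the bonds change.

We turn again to C5-C1. What are its length and bond order further along, and where does the energy stand now? 74% into the stretch of the path in which the bonds change, the electronic energy at B3LYP-D3(BJ)/def2-SVP in the gas phase stands at 4.9 kcal/mol below the minimum at the reactant end of the path; C5-C1 is 2.03 Å long (bond order 0.84). At 74% of that stretch the path is not yet at its end: the energy there lies 33.6 kcal/mol above the minimum at the product end of the path. The step has a reaction energy in electronic energy between the minima at the two ends of the path at B3LYP-D3(BJ)/def2-SVP in the gas phase that comes to -38.5 kcal/mol.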